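Which bonds change in the step before you? `CC(C)S(=O)(=O)N1CCC(CCC[C:1](c2ncco2)=[O:4])CC1.[RuH2:3]<-1<-2(<-[P](C(C)C)(C(C)C)CC[NH:6]1CC[P]2(C(C)C)C(C)C)<-[C-]#[O+]>>CC(C)S(=O)(=O)N1CCC(CCC[C@@H:1](c2ncco2)[O-:4])CC1.[RuH+:3]<-1<-2(<-[NH:6](CC[P]2(C(C)C)C(C)C)CC[P]1(C(C)C)C(C)C)<-[C-]#[O+]`. By the drawing, C1-H3 forms, and Ru3-H3 breaks. What kind of step is that? What happens here is the shift of a hydride from a pincer complex of ruthenium to a carbonyl group, as far as the ion pair. Now read the drawing with me. The first partner is a ketone: C1 is the carbonyl carbon and O4 its oxygen, an oxazole ring sits on C1, and the chain on the other side of C1 ends in a piperidine ring with an isopropylsulfonyl group on its nitrogen. The origin of the structures and energies is OrbMol v2 (a neural network potential). What sits on the metal? The ligands on Ru3 at the start include carbon monoxide and an amine pincer with two diisopropylphosphino arms. Ru3 also carries H3 and a further hydride, and N6, the pincer nitrogen, carries H6. This is a single step of the cycle, from a complex taken as formed. The drawing still leaves you with questions. How do the partners lie at first? Does H3 part from Ru3 completely? Where does H6 go?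

Take the first one. At the start the two molecules lie together as one complex. No bond lengths are given for the start and the end, as too few were checked. What does the moving hydrogen look like halfway? C1-H3 measures 1.67 Å at the saddle, and Ru3-H3 is 1.78 Å in the transition state. The angle Ru3-H3-C1 is 140° at the saddle. And what is H6 doing meanwhile? O4···H6 comes to 1.91 Å in the transition structure, and N6-H6 is 1.03 Å in the transition structure. At the transition state the angle N6-H6-O4 comes to 152°. What about the atoms around them? At the saddle point O4-C1 measures 1.24 Å, and Ru3-N6 comes to 2.19 Å at the saddle.

The drawing of the end puts a negative charge on O4 and a positive charge on Ru3. What becomes of H3? At the end H3 still bridges to Ru3, although the drawing gives no bond. And H6? At the end H6 is still on N6 and holds O4, and the two ions lie together as a pair.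

Now turn to the energies. OrbMol v2 aims to copy ωB97M-V/def2-TZVPD, and a small network taught at that level on like steps corrected its electronic energies. Zero-point energy is not part of the electronic energies, and a hydrogen moves in this step. Counting starts at the starting form, in gas-phase electronic energy. The step has to pass a barrier of 3.3 kcal/mol. The barrier starts from one conformer and arrangement of the partners, and a lower one may exist. And the balance? The step ends 2.8 kcal/mol below its start.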